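The forecaster's first thought went straight to the structures: `C[C:3]([O:7][C@@H:4](c1ccc(C#N)cc1)[CH:5]=[CH2:1])=[NH:8]>>C[C:3](=[O:7])[NH:8][CH2:1]/[CH:5]=[CH:4]/c1ccc(C#N)cc1`.

The step drawn here, read from left to right, is a [3,3]-sigmatropic rearrangement of an allylic imidate to an amide (the Overman type).

Reading the drawing: the atoms C1, C5, C4, O7, C3 and N8 take part in the change, N8-C1 forms and O7-C4 breaks. C4-C5 rises to a double bond and C5-C1 drops to a single bond. C3-O7 rises to a double bond and N8-C3 drops to a single bond. C4 carries the aryl ring, with the cyano group para on that ring, and C3 carries the methyl group.

The forecaster reasoned that the aryl ring would stabilize positive charge building on C4 as the carbon-oxygen bond lengthened. It pictured the forming nitrogen-carbon bond as still long at the transition state and the carbon-oxygen bond as already well stretched. The cyano group was thought to blunt that benzylic stabilization, so the barrier should come down by less than a plain phenyl ring would allow. The forecaster expected a strongly downhill step from imidate to amide, and it expected the new alkene to be conjugated with the aryl ring. It reasoned that this driving force would pull the transition state toward the reactant side. The forecaster guessed a figure for the barrier and a distance for each of the two bonds, and it expected an early transition state with modest progress along both.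

Now the calculation. For the energies, the setting, unless another is named: electronic energy, ωB97X-D/def2-TZVP//B3LYP-D3(BJ)/def2-SVP, the gas phase, with a barrier measured from the reactant at its lowest located minimum.

The saddle point has a single imaginary frequency of 417i cm-1, and the path has a single stage. Looking at that mode, of the stretching of the two forming and breaking bonds in the imaginary mode, N8-C1 makes up 49%. At the transition state the reacting atoms form a ring of six atoms in a chair shape.

Between the two ends of the step there is a reaction energy that comes to -21.0 kcal/mol in electronic energy between the reactant and the product, each at its lowest located minimum at ωB97X-D/def2-TZVP//B3LYP-D3(BJ)/def2-SVP in the gas phase. For the step itself the calculation gives a barrier of 39.6 kcal/mol in electronic energy above the reactant at its lowest located minimum at ωB97X-D/def2-TZVP//B3LYP-D3(BJ)/def2-SVP in the gas phase. The blind forecast of 23.0 kcal/mol for the barrier in electronic energy above the reactant at its lowest located minimum at ωB97X-D/def2-TZVP//B3LYP-D3(BJ)/def2-SVP in the gas phase lies 16.6 kcal/mol under the calculated value.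

Now the geometry. As a yardstick for the new bond, take N8-C1 measuring 1.45 Å at the product end of the path. The saddle point then has N8-C1 measuring 2.26 Å at the transition state. The forecast of 2.30 Å for N8-C1 is 0.04 Å longer than the calculated value and counts as a hit.

For the breaking bond the yardstick is O7-C4 measuring 1.42 Å at the reactant end of the path, and the optimised saddle point has O7-C4 measuring 1.95 Å at the transition state. On that distance, the forecast of 2.05 Å for O7-C4 is 0.10 Å longer than the calculated value and counts as a hit.

For the last part of these notes, by bond order is meant the Wiberg bond order in the IAO basis, by charge the IAO charge, at B3LYP-D3(BJ)/def2-SVP.

The charges come in pairs. The oxygen gives O7 with a charge of -0.34 e at the reactant end of the path, then O7 with a charge of -0.46 e at the transition state. The alkene end gives C1 with a charge of -0.29 e at the reactant end of the path, then C1 with a charge of -0.16 e at the transition state.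

The saddle point has a C3-O7 bond order of 1.32 and a C4-C5 bond order of 1.32. Beside these stand an N8-C3 bond order of 1.57 and a C5-C1 bond order of 1.58. The two bonds drawn as forming and breaking carry an N8-C1 bond order of 0.27 and an O7-C4 bond order of 0.40.

Put as progress, N8-C1 has made 28% of its change in bond order, and O7-C4 has made 58% of its change in bond order. The two forming and breaking bonds have made 43% of their change in bond order on average. The blind forecast that the transition state would be early does not hold: this is a central transition state.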